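Take a look at what is drawn on the board: `C[CH:3]=[N+:4]=[N-:1].CC(C)[C:5]#[CH:6]>>CC(C)[C:5]1=[CH:6][N:1]=[N:4][C@H:3]1C`. What sits on the reacting atoms? You have the diazo compound `C[CH:3]=[N+:4]=[N-:1]`, where C3 carries a methyl group and a hydrogen, and N1 is the terminal nitrogen. You have the alkyne `[CH:6]#[C:5]C(C)C`, where C5 carries the isopropyl group and C6 is the terminal carbon with its hydrogen. Two bonds form, C3-C5 and N1-C6, so a ring of five atoms closes from C3, N4, N1, C6 and C5.

What changes in the second reaction? Only the group on C5: you swap in the ethoxy alkyne `[CH:6]#[C:5]OCC`. The new group stands directly on an atom that forms a new bond, and its oxygen is the atom attached to C5.

What would you expect from the structures alone? The forecaster reasoned that the isopropyl group would leave the triple bond almost unpolarized. It reasoned that the ethoxy oxygen would polarize the triple bond through its lone pair. The forecaster thought that this oxygen would stabilize positive charge building at C5. The forecaster judged the oxygen to take up less room at C5 than an isopropyl branch. The forecaster concluded that the ethoxy member would have the lower barrier and committed itself to a size for the gap.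

For the energies, the level is ωB97M-V/def2-TZVP//B3LYP-D3(BJ)/def2-SVP in the gas phase, the energies are given in electronic energy and a barrier is counted from the separated molecules, unless something else is named. The blind forecast that the ethoxy member would have the lower barrier holds: the barrier in electronic energy above the separated molecules at ωB97M-V/def2-TZVP//B3LYP-D3(BJ)/def2-SVP in the gas phase for the ethoxy member, 12.5 kcal/mol, is lower than that for the isopropyl member, 16.4 kcal/mol. On the size of the gap, the blind forecast of 3.0 kcal/mol for the gap by which the ethoxy member would lie below the other, both barriers taken in electronic energy above the separated molecules at ωB97M-V/def2-TZVP//B3LYP-D3(BJ)/def2-SVP in the gas phase, came out 0.9 kcal/mol too small, which counts as a hit. In the calculation, the barrier in electronic energy above the separated molecules at ωB97M-V/def2-TZVP//B3LYP-D3(BJ)/def2-SVP in the gas phase of the isopropyl member lies 3.9 kcal/mol above that of the ethoxy member.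

Now you open up the two transition states. Which bond do you ask about? C3-C5 ends on the carbon that carries the changed group: C3-C5 at the transition state of the isopropyl member, 2.26 Å, is longer than that bond at the transition state of the ethoxy member, 2.20 Å. Then you go to the other end of the dipole, where N1-C6 at the transition state of the ethoxy member, 2.47 Å, is longer than that bond at the transition state of the isopropyl member, 2.33 Å.

How do you put a figure on the progress of each bond? The bond orders are of Wiberg's kind, in the IAO basis, at B3LYP-D3(BJ)/def2-SVP. On that measure, the two members are about the same in the share of its change in bond order that C3-C5 has made and the share of its change in bond order that N1-C6 has made, all at the transition state. Where on the path do these saddle points sit? The transition state is early in both members.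

Where does the step end? The reaction energy in electronic energy between the separate, relaxed molecules of the two sides at ωB97M-V/def2-TZVP//B3LYP-D3(BJ)/def2-SVP in the gas phase for the ethoxy member, -68.4 kcal/mol, is lower than that for the isopropyl member, -58.5 kcal/mol. The geometries have their own level too, and there the barrier in electronic energy above the separated molecules at B3LYP-D3(BJ)/def2-SVP in the gas phase for the isopropyl member, 13.2 kcal/mol, is higher than that for the ethoxy member, 9.6 kcal/mol.

And the N1-C6 distance at the transition state, does it go along with the barrier?

In this pair the lower barrier in electronic energy above the separated molecules at ωB97M-V/def2-TZVP//B3LYP-D3(BJ)/def2-SVP in the gas phase goes with the longer N1-C6 distance at the transition state.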